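`C[N+:9](=[CH2:3])[N-:2]C(=O)c1ccccc1.FC(F)[C:7]#[CH:8]>>C[N:9]1[CH2:3][C:7](C(F)F)=[CH:8][N:2]1C(=O)c1ccccc1`

`C[N+:9](=[CH2:3])[N-:2]C(=O)c1ccccc1.N#CC[C:7]#[CH:8]>>C[N:9]1[CH2:3][C:7](CC#N)=[CH:8][N:2]1C(=O)c1ccccc1`

The two reactions shown share their class: either one, taken from left to right as drawn, is a 1,3-dipolar cycloaddition of an azomethine imine to an alkyne.

One group separates the two reactions: the difluoromethyl member has a difluoromethyl group on C7 of the alkyne, and the cyanomethyl member has a cyanomethyl group there. On the left-hand side of each reaction stand two separate molecules. One is the azomethine imine: N9 carries a methyl group and a formal positive charge and is double-bonded to the methylene carbon C3, while N2 carries a benzoyl group and a formal negative charge. The other is a terminal alkyne, with C7 triple-bonded to C8 and a hydrogen on C8. On the right-hand side stands one molecule with no formal charges, built on a five-membered ring of N9, C3, C7, C8 and N2.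

In both members, two bonds form: C3-C7 and N2-C8. C3-N9 drops to a single bond, and C7-C8 drops from a triple bond to a double bond. No pair of atoms loses its connection entirely.

The varied group sits directly on C7 on both sides: on an alkyne carbon at the left, on a ring carbon at the right. C7 is itself an atom whose bonds change, as one end of the new bond C3-C7. In the difluoromethyl group, the two fluorines stand on the carbon attached to C7. In the cyanomethyl group, the cyano group stands on the methylene carbon attached to C7.

At neither level is a structure relaxed again: reactants and products stand as optimised at B3LYP-D3(BJ)/def2-SVP; one definition serves both members: right-hand side less left-hand side, taken between the separate, relaxed molecules of the two sides; gas phase and electronic energy are common to the four reaction energies; lower means further towards the negative; at 1.0 kcal/mol or less apart, two reaction energies are too close to call.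

The difluoromethyl member has a reaction energy of -67.2 kcal/mol at B3LYP-D3(BJ)/def2-SVP, the cyanomethyl member one of -64.5 kcal/mol: a difference of 2.7 kcal/mol, and the difluoromethyl member lies lower.

At ωB97M-V/def2-TZVP the reaction energy of the difluoromethyl member is -65.4 kcal/mol and that of the cyanomethyl member -63.0 kcal/mol; the difference comes to 2.4 kcal/mol, and the lower value belongs to the difluoromethyl member.

On paper, the cyanomethyl member's reaction forwards and the difluoromethyl member's backwards add up to an exchange, whose energy is the cyanomethyl member's reaction energy less the difluoromethyl member's.

Putting ωB97M-V/def2-TZVP in place of B3LYP-D3(BJ)/def2-SVP shifts the difluoromethyl member's reaction energy by +1.8 kcal/mol and the cyanomethyl member's by +1.5 kcal/mol; with its sign, the difference is +2.7 kcal/mol before and +2.4 kcal/mol after the change, 0.3 kcal/mol apart.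

For 263 counted pairs from 257 reactions of the class, the median sizes are 1.8 kcal/mol for the shift of a reaction energy and 0.5 kcal/mol for the change of a difference; in eight pairs out of ten the change stays at 0.9 kcal/mol or less; of 197 pairs with a lower member at B3LYP-D3(BJ)/def2-SVP, that member is still the lower at ωB97M-V/def2-TZVP in 190, the other one in none, and the call is too close in 7; the pairs counted for the class include this pair.

For a pair of the class that was not counted, take the difference at ωB97M-V/def2-TZVP to be its value at B3LYP-D3(BJ)/def2-SVP: within 0.9 kcal/mol of that value eight times out of ten; of the 197 ranked pairs the ranking survives in 190; for a single reaction energy the median shift is 1.8 kcal/mol: at least twice a difference's 0.5 kcal/mol; agreement between the two settings is counted; the accuracy of either level is a separate matter.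

This pair's own difference changes by 0.3 kcal/mol between the two settings, within the rule's 0.9 kcal/mol; at B3LYP-D3(BJ)/def2-SVP as at ωB97M-V/def2-TZVP, the lower reaction energy belongs to the difluoromethyl member.

How often such an estimate holds was counted on some computed cases of the class; for further cases it may hold less often.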